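`CC(C)C[C@@:5]1(C)[CH:1]=[CH:7][CH2:8][S:6]1(=O)=O>>CC(C)C/[C:5](C)=[CH:1]/[CH:7]=[CH2:8].O=[S:6]=O`

`COc1ccc([C@:5]2(C)[CH:1]=[CH:7][CH2:8][S:6]2(=O)=O)cc1>>COc1ccc(/[C:5](C)=[CH:1]/[CH:7]=[CH2:8])cc1.O=[S:6]=O`

The two reactions shown share their class: either one, taken from left to right as drawn, is a cheletropic loss of sulfur dioxide from a 3-sulfolene to a diene.

The isobutyl member and the 4-methoxyphenyl member start from the same kind of ring and end with the same small molecule beside a chain. The left-hand side of each is one molecule, a five-membered ring of four carbons and one sulfur, with two oxygens on the sulfur. Read round the ring, the atoms are S6, C5, C1, C7 and C8, and C8 closes back onto S6; C1 and C7 share a double bond. The right-hand side of each is two molecules: sulfur dioxide, made up of S6 and its two oxygens, and an open chain of four carbons running C5, C1, C7, C8.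

C5-S6 and C8-S6 are gone on the right, and S6 has no bond to carbon there. C5-C1 rises to a double bond, C7-C8 rises to a double bond, and C1-C7 drops to a single bond, which makes the chain a diene.

One group is changed, and it stands on C5, next to a methyl group. In the isobutyl member it is an isobutyl group, joined through its methylene carbon. In the 4-methoxyphenyl member it is a benzene ring joined through one ring carbon, with a methoxy group on the ring carbon opposite. On the left, the changed group shares C5 with the bond to S6; on the right, it stands on the diene end, at the carbon double-bonded to C1.

Either member's reaction energy is a difference between the separate, relaxed molecules of the two sides: right-hand side less left-hand side; the four numbers rest on the structures optimised at B3LYP-D3(BJ)/def2-SVP; two reaction energies within 1.0 kcal/mol of each other are too close to call; otherwise the more negative one is named as the lower; what is compared throughout is the electronic reaction energy in the gas phase.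

For the reaction energy at B3LYP-D3(BJ)/def2-SVP the calculation returns 9.6 kcal/mol for the isobutyl member and 6.6 kcal/mol for the 4-methoxyphenyl member: a difference of 3.0 kcal/mol, and the 4-methoxyphenyl member lies lower.

The reaction energies at ωB97M-V/def2-TZVP are 15.9 kcal/mol (the isobutyl member) and 14.8 kcal/mol (the 4-methoxyphenyl member): a difference of 1.1 kcal/mol, and the 4-methoxyphenyl member lies lower.

The difference, the 4-methoxyphenyl member's reaction energy less the isobutyl member's, is what a formal exchange would cost or give: the 4-methoxyphenyl member's reaction forwards together with the isobutyl member's backwards.

Between B3LYP-D3(BJ)/def2-SVP and ωB97M-V/def2-TZVP the shifts in reaction energy are +6.3 kcal/mol for the isobutyl member, +8.2 kcal/mol for the 4-methoxyphenyl member; with its sign, the difference is -3.0 kcal/mol before and -1.1 kcal/mol after the change, 1.9 kcal/mol apart.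

For 397 pairs from 293 reactions of the class, a pair's difference changes by a median of 0.7 kcal/mol, against 9.1 kcal/mol for a reaction energy alone, both as sizes; in eight pairs out of ten the change is 1.5 kcal/mol or less; 300 pairs can be ranked at B3LYP-D3(BJ)/def2-SVP, and at ωB97M-V/def2-TZVP the ranking is unchanged in 269, reversed in none and lost, as too close, in 31; this pair was itself counted.

On a further pair from this class, the difference at B3LYP-D3(BJ)/def2-SVP serves as the estimate at ωB97M-V/def2-TZVP, to within 1.5 kcal/mol eight times out of ten; in 269 of the 300 ranked pairs the lower member stays the same; single reaction energies are shifted at least twice as much, 9.1 kcal/mol against 0.7 kcal/mol in the median; agreement between the two settings is counted; the accuracy of either level is a separate matter.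

The rule, applied to this pair, misses by 1.9 kcal/mol, outside the 1.5 kcal/mol allowed; the 4-methoxyphenyl member stays the lower member, at B3LYP-D3(BJ)/def2-SVP and at ωB97M-V/def2-TZVP.

How often such an estimate holds was counted on some computed cases of the class; for further cases it may hold less often.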